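`C[C:1]#[N+:2][S-:6].CO[C:4]1=[CH:3]CCCC1=O>>CO[C@@:4]12C(=O)CCC[C@@H:3]1[C:1](C)=[N:2][S:6]2`

`FC(F)[C:1]#[N+:2][S-:6].CO[C:4]1=[CH:3]CCCC1=O>>CO[C@@:4]12C(=O)CCC[C@@H:3]1[C:1](C(F)F)=[N:2][S:6]2`

Taken from left to right as drawn, each of the two reactions is a 1,3-dipolar cycloaddition of a nitrile sulfide to an alkene.

The methyl member and the difluoromethyl member share one left-hand partner, a six-membered carbocycle that carries a ketone carbonyl and a methoxy group. In that partner the methoxy group stands on C4, the ring carbon next to the carbonyl carbon, and C4 is joined by a double bond to C3, which bears one hydrogen. The other left-hand partner is the nitrile sulfide, a chain of C1, N2 and S6 with a triple bond C1-N2, a formal positive charge on N2 and a formal negative charge on S6. Each right-hand side is a single bicyclic molecule in which a five-membered ring shares an edge with the six-membered ring. The new ring runs from C1 through N2, S6, C4 and C3 back to C1. Two bonds form in both members: C1-C3 and S6-C4. The drawing has no bond that breaks outright. C3-C4 drops to a single bond, C1-N2 is drawn double on the right-hand side, and the formal charges on N2 and S6 are gone. The one group that is changed is the substituent on C1: a methyl group in the methyl member, a difluoromethyl group in the difluoromethyl member. On the left-hand side it stands on C1, an atom whose bonds change. On the right-hand side it stands on C1 as well, now a member of the five-membered ring, bonded to N2 and C3.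

Reaction energies are ranked with their signs, the more negative being the lower, and not ranked at 1.0 kcal/mol or less apart; for both members the reaction energy is taken between the separate, relaxed molecules of the two sides, right-hand side less left-hand side; the same structures, optimised at B3LYP-D3(BJ)/def2-SVP, are used for both kinds of energy, and the harmonic frequencies come from that level; what is compared throughout is the reaction energy at B3LYP-D3(BJ)/def2-SVP in the gas phase; zero-point correction means adding, for each molecule, the energy that its harmonic vibrations keep at absolute zero.

The methyl member's reaction energy in electronic energy amounts to -39.1 kcal/mol, the difluoromethyl member's to -48.2 kcal/mol; the difference comes to 9.1 kcal/mol, and the lower value belongs to the difluoromethyl member.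

In the zero-point-corrected energy, -36.0 kcal/mol is computed as the reaction energy of the methyl member, -45.2 kcal/mol as that of the difluoromethyl member; the difluoromethyl member's reaction energy is the lower of the two, by 9.2 kcal/mol.

The difluoromethyl member's reaction energy less the methyl member's equals the energy of an exchange on paper, in which the difluoromethyl member's reaction runs forwards and the methyl member's backwards.

From electronic energy to the zero-point-corrected energy, +3.1 kcal/mol is the shift of the methyl member's reaction energy and +3.0 kcal/mol that of the difluoromethyl member's; the difference was -9.1 kcal/mol and becomes -9.2 kcal/mol: a change of 0.1 kcal/mol.

In this class, where 1,143 pairs of 638 reactions are counted, signs aside, the median is 3.8 kcal/mol for a reaction energy's shift and 0.3 kcal/mol for a difference's change, and 0.7 kcal/mol bounds the change in eight pairs out of ten; a lower member is named in electronic energy in 887 pairs; in the zero-point-corrected energy that member stays lower in 841, gives way in none, and the call is too close in 46; this pair was itself counted for the class.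

For one more pair from the class, no correction is applied: the difference in electronic energy is taken over in the zero-point-corrected energy, and eight times out of ten that misses by 0.7 kcal/mol or less; in 841 of the 887 ranked pairs the lower member stays the same; single reaction energies are shifted at least twice as much, 3.8 kcal/mol against 0.3 kcal/mol in the median; the accuracy of the harmonic treatment is not what these counts test.

For this pair the rule is off by 0.1 kcal/mol, a miss within the 0.7 kcal/mol that covers eight pairs in ten; the ranking is the same both times: the difluoromethyl member lies lower in electronic energy and in the zero-point-corrected energy.

How often such an estimate holds was counted on some computed cases of the class; for further cases it may hold less often.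

B3LYP-D3(BJ)/def2-SVP puts the electronic reaction energies too high: on the same geometries ωB97M-V/def2-TZVP gives -45.9 kcal/mol for the methyl member and -55.3 kcal/mol for the difluoromethyl member.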